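The bonds to be made and broken can be read from the labels of the reaction as drawn: `CC(C)(C)[CH:7]=[N+:3]=[N-:6].FC(F)(F)[C:2]#[CH:1]>>CC(C)(C)[C@@H:7]1[N:3]=[N:6][CH:1]=[C:2]1C(F)(F)F`. As drawn, from left to right, this step is a 1,3-dipolar cycloaddition of a diazo compound to an alkyne.

Which bonds are new? Two bonds form: C7-C2 and N6-C1. Each joins one end of the diazo unit to one carbon of the alkyne. No bond breaks, and the product holds every atom of both reactants.

Which existing bonds change as drawn? C7-N3 drops to a single bond. C2-C1 is a triple bond on the left and a double bond on the right. N3-N6 is drawn as a double bond on both sides.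

What does each molecule bring to these atoms? In the diazo compound `CC(C)(C)[CH:7]=[N+:3]=[N-:6]`, C7 carries one hydrogen and a tert-butyl group. N3, the central nitrogen, has a formal positive charge, and N6, the terminal nitrogen, has a formal negative charge. The alkyne `[CH:1]#[C:2]C(F)(F)F` is terminal: C1 carries a hydrogen and C2 carries a trifluoromethyl group.

Which end meets which? The carbon with the tert-butyl group bonds to the carbon with the trifluoromethyl group, and the terminal nitrogen bonds to the alkyne carbon with the hydrogen.

What is new in the product? `CC(C)(C)[C@@H:7]1[N:3]=[N:6][CH:1]=[C:2]1C(F)(F)F` has a five-membered ring, running C7, N3, N6, C1, C2, and carries no formal charges. C7 now bears four different groups: a hydrogen, the tert-butyl group, N3 and C2. It is drawn as a stereocentre of one configuration.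

Both barriers are electronic energies in the gas phase, counted from the separated molecules, on geometries from B3LYP-D3(BJ)/def2-SVP. +4.6 kcal/mol: by so much this step's barrier moves from B3LYP-D3(BJ)/def2-SVP, 3.6 kcal/mol, to ωB97M-V/def2-TZVP, 8.2 kcal/mol. Over 226 steps of the class, computed alike, that change has a median of +3.7 kcal/mol; its middle eight tenths run from +2.8 kcal/mol to +6.4 kcal/mol: this step lies inside that span. A next step of this class computed alike: its barrier at B3LYP-D3(BJ)/def2-SVP plus the class's median, give or take 2.7 kcal/mol, is what to expect at ωB97M-V/def2-TZVP: it held in eight of ten or more of these steps. For this step too the sum came within the allowance: 7.3 kcal/mol, 0.9 kcal/mol from its barrier at ωB97M-V/def2-TZVP.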